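`[Pd:2]([Br:4])([C@H:6](C(OC)=O)[CH2:3]c1ccc(Nc2sc3c(c([nH]c(n3)C)=O)n2)cc1Cl)<-[P:1](C(C)(C)C)(C(C)(C)C)C(C)(C)C`

I start with what stays put. The ester stays. The benzene ring stays, with its chlorine on the ring carbon beside the one bearing C3, and with its nitrogen link on the carbon opposite that one. The far end of that link stays too: a thiazole fused to a pyrimidinone, which carries a methyl group and a ring carbonyl.

Here is the step: `[Pd:2]([Br:4])([C@H:6](C(OC)=O)[CH2:3]c1ccc(Nc2sc3c(c([nH]c(n3)C)=O)n2)cc1Cl)<-[P:1](C(C)(C)C)(C(C)(C)C)C(C)(C)C>>[PdH:2]<-1(<-[P:1](C(C)(C)C)(C(C)(C)C)C(C)(C)C)(<-[CH:3](=[CH:6]1C(=O)OC)c1ccc(cc1Cl)Nc1sc2nc(C)[nH]c(=O)c2n1)[Br:4]`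

What happens here is the loss of a beta hydrogen from a palladium alkyl to the metal. I read the metal first. In the starting complex Pd2 holds tri-tert-butylphosphine and bromide. I take my numbers from one source. Both energies and geometries rest on OrbMol v2, a neural network potential. Now I find the atoms that move. C6 carries the ester, and C3 carries the benzene ring and H3. As drawn, Pd2-H3 forms, and C3-H3 breaks; C3 joins Pd2 as part of the bound alkene.

The drawing leaves me some questions. Does H3 touch the metal before it moves? It is not drawn, but at the start H3 and C3 are already held by Pd2, an agostic contact. What stands opposite what on the metal? At the start C6 stands across Pd2 from P1, at the end the former H3 from Br4, and no rearranged form was calculated. How do the ester and the benzene ring lie on the alkene? At the end the two groups on the bound alkene stand on opposite sides of the double bond.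

Now the shape, and I follow H3 first. C3-H3 goes from 1.22 Å in the starting form to 1.64 Å at the top of the barrier. Pd2-H3 is 1.54 Å at the top of the barrier and 1.50 Å in the final form. I turn to the carbon pair. In the starting form Pd2-C3 is 2.27 Å, at the top of the barrier 2.24 Å. Pd2-C6 is 2.04 Å in the starting form, 2.15 Å at the top of the barrier and 2.30 Å in the final form. C6-C3 runs from 1.48 Å through 1.41 Å at the top of the barrier to 1.37 Å. Then I check the two ligands. In the starting form Pd2-P1 is 2.39 Å, at the top of the barrier 2.34 Å, in the final form 2.30 Å. Pd2-Br4 is 2.45 Å in the starting form, 2.50 Å at the top of the barrier and 2.57 Å in the final form. The angle P1-Pd2-H3 is 83° at the top of the barrier and 74° in the final form.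

I want to know where the energies come from. OrbMol v2 was fitted to ωB97M-V/def2-TZVPD; a small network trained at this level on similar steps corrected the electronic energies. Now I can read them. Values are gas-phase electronic energy, counted from the starting form. I find a 1.7 kcal/mol barrier for the forward step. The path was followed from one initial conformer. Which minimum sits deeper? The second minimum sits 2.7 kcal/mol below the first. How far do these barriers stand above the noise? One barrier of the step, forward or back, lies near the method's error. What does my scale leave out? Zero-point energy is not part of the electronic energies, while a hydrogen moves in this step.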